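`CC(C)[C:9](=[CH2:4])[CH2:2][N:8]=[N+:1]=[N-:7]`

An isopropyl group sits on C9, next to the reacting carbons C2 and C4, and the azide group sits on C2: `CC(C)[C:9](=[CH2:4])[CH2:2][N:8]=[N+:1]=[N-:7]>>CC(C)[C:9]([CH2:4][N:7]=[N+:1]=[N-:8])=[CH2:2]`.

The step drawn here, read from left to right, is a [3,3]-sigmatropic shift of an allylic azide (Winstein rearrangement). The molecules on the two sides of this step are the same, though atoms have changed places: the step is degenerate.

The reactant is an alkene in which C9 is double-bonded to the methylene end C4 and single-bonded to C2. Within the azide group, N8 is the nitrogen bonded to carbon, N1 the central nitrogen and N7 the terminal one. In the step a new bond forms between N7 and C4, and the N8-C2 bond breaks. C2-C9 rises to a double bond, and C9-C4 drops to a single bond. The product carries the azide group on C4 through N7, with N8 as the terminal nitrogen, and C2 is the methylene end of the double bond.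

No structure was relaxed in a solvent model: each such model acts on the gas-phase geometries as they are; barriers are heights above the reactant at its lowest located minimum; the level is B3LYP-D3(BJ)/def2-SVP throughout, and the kind of energy is electronic. This step has a barrier of 25.0 kcal/mol in the gas phase and one of 23.3 kcal/mol in a conductor-like polarizable continuum model of acetonitrile, and the shift is -1.7 kcal/mol. In the class as counted, 140 steps, the barrier shifts by a median of -1.7 kcal/mol, in eight of ten steps by -2.6 kcal/mol to -0.7 kcal/mol; this step belongs to those counted and lies within that span. Turning to a further step of this class, to get the barrier in the conductor-like model of acetonitrile, take 1.7 kcal/mol off the one in the gas phase; the margin that goes with the estimate is 1.0 kcal/mol, the farthest that the span runs from its median; that margin is on the change of medium alone; at 1.0 kcal/mol the margin is over half of the median's 1.7 kcal/mol: the rule says which way the barrier shifts rather than how far. Put to this step, the rule gives 25.0 kcal/mol less 1.7 kcal/mol, or 23.3 kcal/mol: to the tenth the barrier computed in the conductor-like model of acetonitrile; without the 1.7 kcal/mol of the rule the gap is 1.7 kcal/mol.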